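`CS(=O)(=O)[N:7]=[N+:9]=[N-:4].Brc1ccc(C[C:3]#[CH:1])cc1`

Which bonds have to be made and broken among N7, N4, C3 and C1 in `CS(=O)(=O)[N:7]=[N+:9]=[N-:4].Brc1ccc(C[C:3]#[CH:1])cc1>>CS(=O)(=O)[n:7]1[n:9][n:4][cH:1][c:3]1Cc1ccc(Br)cc1`? As drawn, from left to right, this step is a 1,3-dipolar cycloaddition of an azide to an alkyne. The drawing has two bonds to make, N7-C3 and N4-C1, and none to break.

What are the two molecules that meet here? The first is methanesulfonyl azide, which has a chain of three nitrogens. N7 is bonded to the sulfur of the sulfonyl group, N9 is the central nitrogen with the formal positive charge, and N4 is the terminal nitrogen with the formal negative charge. The second is a terminal alkyne. C1 carries one hydrogen, and C3 carries a methylene group that links the alkyne to a benzene ring, with bromine para to that methylene.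

What does the product look like? It is a triazole, a five-membered ring of three nitrogens and two carbons, and it carries no formal charges.

What stands on each reacting atom in that ring? N7 bears the sulfonyl group and is bonded to C3, which bears the para-bromobenzyl group. These two substituents therefore lie on neighbouring ring atoms. N4 is bonded to C1, which bears the ring's one hydrogen. The bond C3-C1, drawn triple in the alkyne, is a ring bond of the product.

Nothing was optimised in a solvent model: the gas-phase geometries are kept, and the energy in such a model is computed on them as they are; each barrier stands above the separated molecules; the level is B3LYP-D3(BJ)/def2-SVP throughout, and the kind of energy is electronic. For this step the calculation gives a barrier of 7.1 kcal/mol in the gas phase and of 10.9 kcal/mol in a conductor-like polarizable continuum model of acetonitrile: a change of +3.8 kcal/mol. Among the steps counted for the class, 486 in all, this change of medium moves the barrier by +2.0 kcal/mol in the median; +1.0 kcal/mol to +3.1 kcal/mol covers eight of ten steps; this step belongs to those counted and lies above that span. Where a further step of this class comes in, to get the barrier in the conductor-like model of acetonitrile, add 2.0 kcal/mol to the one in the gas phase; the margin on that is 1.1 kcal/mol (so far does the span reach from its median); the margin is on the shift alone, not on how true the continuum model is; at 1.1 kcal/mol the margin is over half of the median's 2.0 kcal/mol: the rule says which way the barrier shifts rather than how far. For the step at hand, 7.1 kcal/mol plus 2.0 kcal/mol gives 9.1 kcal/mol; computed in the conductor-like model of acetonitrile, the barrier is 10.9 kcal/mol, so that 1.8 kcal/mol lies between the two, outside the margin; with nothing added the gap would be 3.8 kcal/mol. On the same geometries the more reliable ωB97M-V/def2-TZVP gives this step a gas-phase barrier of 14.9 kcal/mol.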